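`C/[CH:3]=[N+:8](/C)[O-:1].C[C:6]#[C:9]Br`

A methyl group and a hydrogen atom sit on C3 of `C/[CH:3]=[N+:8](/C)[O-:1]`, and a further methyl group sits on N8, the atom between C3 and O1. C3 is joined to N8 by a double bond, N8 carries a formal positive charge and O1 a formal negative charge. In `C[C:6]#[C:9]Br`, the triple bond joins C6, which bears a methyl group, to C9, which bears a bromine atom. Neither alkyne carbon carries a hydrogen atom. The reaction as drawn is `C/[CH:3]=[N+:8](/C)[O-:1].C[C:6]#[C:9]Br>>C[C@H:3]1[N:8](C)[O:1][C:6](C)=[C:9]1Br`. As drawn, from left to right, this step is a 1,3-dipolar cycloaddition of a nitrone to an alkyne.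

Two bonds form in this step, and each joins an end of the three-atom unit C3, N8, O1 to one alkyne carbon. The carbon end, C3, bonds to the bromine-bearing C9, giving the new bond C3-C9. The oxygen end, O1, bonds to the methyl-bearing C6, giving the new bond O1-C6. In the same step, C3-N8 drops to a single bond and C9-C6 drops from a triple to a double bond. At the saddle point the reacting atoms C3, N8, O1, C6 and C9 form a ring of five atoms. The product `C[C@H:3]1[N:8](C)[O:1][C:6](C)=[C:9]1Br` contains a new five-membered ring with its one double bond between C6 and C9. C3 is now a stereocentre bearing its methyl group and hydrogen atom, C6 now bears O1, and the product carries no formal charges.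

The geometries come from B3LYP-D3(BJ)/def2-SVP; the barriers, electronic energies in the gas phase, count from the separated molecules. At B3LYP-D3(BJ)/def2-SVP this step's barrier is 8.0 kcal/mol, at B3LYP-D3(BJ)/def2-TZVP 12.5 kcal/mol: a move by +4.5 kcal/mol. That move has a median of +4.6 kcal/mol in its class (194 steps computed alike) and runs from +3.8 kcal/mol to +5.4 kcal/mol in eight of ten: this step lies inside that span. A next step of this class computed alike: its barrier at B3LYP-D3(BJ)/def2-SVP plus the class's median, give or take 0.8 kcal/mol, is what to expect at B3LYP-D3(BJ)/def2-TZVP: it held in eight of ten or more of these steps. For this step too the sum came within the allowance: 12.6 kcal/mol, 0.1 kcal/mol from its barrier at B3LYP-D3(BJ)/def2-TZVP.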